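Take the ring of six reacting atoms at the saddle point of this step, `O=[N+]([O-])/[CH:5]=[CH:9]/[CH:4]=[CH2:1].O=C1C[C:6](=[CH2:3])C(=O)O1>>O=C1C[C@@:6]2(C(=O)O1)[C@H:5]([N+](=O)[O-])[CH:9]=[CH:4][CH2:1][CH2:3]2`: C1, C4, C9, C5, C6 and C3. The step drawn here, read from left to right, is a Diels-Alder reaction.

What can you read off the two sides? The nitro group stands on C5. C3 is the methylene end on C6, and C6 belongs to a five-membered ring with two carbonyl groups. Which bonds are new? C1-C3 forms, and C5-C6 forms. C1-C4 drops to a single bond, C9-C5 drops to a single bond, C3-C6 drops to a single bond, and C4-C9 rises to a double bond. The calculation finds this saddle point endo.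

The saddle point and the minima on both sides were optimised at B3LYP-D3(BJ)/def2-SVP, and every other level is a single point on those geometries. So you have two questions: how high is the barrier, and how far does the number differ from level to level? Barriers are counted from the separated molecules; unless something else is named they are given in electronic energy, in the gas phase, at B3LYP-D3(BJ)/def2-SVP. Here the climb comes to a barrier in electronic energy above the separated molecules at B3LYP-D3(BJ)/def2-SVP in the gas phase that comes to 9.5 kcal/mol.

What happens with another basis set? You get a barrier in electronic energy above the separated molecules at B3LYP-D3(BJ)/6-31G(d)//B3LYP-D3(BJ)/def2-SVP in the gas phase that comes to 9.5 kcal/mol. And with a further basis set? The calculation returns a barrier in electronic energy above the separated molecules at B3LYP-D3(BJ)/def2-TZVP//B3LYP-D3(BJ)/def2-SVP in the gas phase that comes to 15.0 kcal/mol. What if you take the dispersion term out? Then you read a barrier in electronic energy above the separated molecules at B3LYP/def2-SVP//B3LYP-D3(BJ)/def2-SVP in the gas phase that comes to 21.7 kcal/mol. Two levels remain. The next one gives a barrier in electronic energy above the separated molecules at PBE0-D3(BJ)/def2-SVP//B3LYP-D3(BJ)/def2-SVP in the gas phase that comes to 8.1 kcal/mol. The last one gives a barrier in electronic energy above the separated molecules at ωB97X-D/6-311+G(d,p)//B3LYP-D3(BJ)/def2-SVP in the gas phase that comes to 16.9 kcal/mol.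

Now the other end of the path, in the same order. You start from a reaction energy in electronic energy between the separate, relaxed molecules of the two sides at B3LYP-D3(BJ)/def2-SVP in the gas phase that comes to -44.1 kcal/mol. Then come a reaction energy in electronic energy between the separate, relaxed molecules of the two sides at B3LYP-D3(BJ)/6-31G(d)//B3LYP-D3(BJ)/def2-SVP in the gas phase that comes to -42.3 kcal/mol and a reaction energy in electronic energy between the separate, relaxed molecules of the two sides at B3LYP-D3(BJ)/def2-TZVP//B3LYP-D3(BJ)/def2-SVP in the gas phase that comes to -34.1 kcal/mol. The step also shows a reaction energy in electronic energy between the separate, relaxed molecules of the two sides at B3LYP/def2-SVP//B3LYP-D3(BJ)/def2-SVP in the gas phase that comes to -32.6 kcal/mol. Next stands a reaction energy in electronic energy between the separate, relaxed molecules of the two sides at PBE0-D3(BJ)/def2-SVP//B3LYP-D3(BJ)/def2-SVP in the gas phase that comes to -54.0 kcal/mol. The list closes with a reaction energy in electronic energy between the separate, relaxed molecules of the two sides at ωB97X-D/6-311+G(d,p)//B3LYP-D3(BJ)/def2-SVP in the gas phase that comes to -45.3 kcal/mol.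

How large is each shift in the barrier? Take the levels once more in turn. In electronic energy in the gas phase, the change from B3LYP-D3(BJ)/def2-SVP to B3LYP-D3(BJ)/6-31G(d)//B3LYP-D3(BJ)/def2-SVP moves the barrier, counted from the separated molecules, by 0.0 kcal/mol, which counts as about the same. Next, in electronic energy in the gas phase, the change from B3LYP-D3(BJ)/def2-SVP to B3LYP-D3(BJ)/def2-TZVP//B3LYP-D3(BJ)/def2-SVP raises the barrier, counted from the separated molecules, by 5.5 kcal/mol. What about the dispersion term? At B3LYP-D3(BJ)/def2-SVP, in electronic energy, the D3(BJ) dispersion term lowers the barrier, counted from the separated molecules, by 12.2 kcal/mol. Then, in electronic energy in the gas phase, the change from B3LYP-D3(BJ)/def2-SVP to PBE0-D3(BJ)/def2-SVP//B3LYP-D3(BJ)/def2-SVP lowers the barrier, counted from the separated molecules, by 1.4 kcal/mol. And finally, in electronic energy in the gas phase, the change from B3LYP-D3(BJ)/def2-SVP to ωB97X-D/6-311+G(d,p)//B3LYP-D3(BJ)/def2-SVP raises the barrier, counted from the separated molecules, by 7.5 kcal/mol.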